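Start with the ring of atoms in which the bonds change, drawn on the left of the arrow: `O=[S@:9]1[O:8][CH2:2][CH:3]=[CH:4][C@H:1]1c1ccc(Cl)cc1>>O=[S:9]=[O:8].Clc1ccc(/[CH:1]=[CH:4]/[CH:3]=[CH2:2])cc1`. The step drawn here, read from left to right, is a retro-hetero-Diels-Alder loss of sulfur dioxide from a sultine to a diene.

What do you have on the left? A six-membered ring, and you can walk round it atom by atom. S9 is a sulfur that carries one oxygen outside the ring, by a double bond, and it is bonded to O8 inside the ring. O8 is bonded to C2, a methylene carbon. C2 is bonded to C3, C3 is joined to C4 by the one carbon-carbon double bond of the ring, C4 is bonded to C1, and C1 is bonded back to S9. Both C1 and S9 are drawn with a defined configuration.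

What stands on these atoms? C1 bears one hydrogen and the para-chlorophenyl group, so it lies next to the aromatic ring on one side and next to the double bond on the other. C2 bears two hydrogens and nothing else, and it lies next to the same double bond from the other end. C3 and C4 carry one hydrogen each.

Which bonds break? Two: C1-S9 and C2-O8. Both are ring bonds, and S9 and O8 stay joined as sulfur dioxide. What becomes of the rest? Read the right-hand side. O8-S9 is single in the ring and double in sulfur dioxide, so O8-S9 rises to a double bond. In the carbon chain, C1-C4 rises to a double bond, C3-C2 rises to a double bond, and C4-C3 drops to a single bond. The carbons C1, C4, C3 and C2 end up as an open chain, the diene, with the para-chlorophenyl group on C1 at one end and the bare methylene C2 at the other. The aryl group and C3 are drawn trans across C1-C4.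

And the shape of the passage between the two sides? At the saddle point the reacting atoms form a ring of six atoms, and the calculation has it endo.

A bond's progress is the share made of its change in Wiberg bond order from end to end of the path; the energies, electronic, in the gas phase, at B3LYP-D3(BJ)/def2-SVP, count from the minimum at the reactant end of the path. 18.4 kcal/mol up to the saddle point, +5.9 kcal/mol from end to end of the path. The saddle point has C1-S9 at 2.37 Å (bond order 0.34) and C2-O8 at 1.89 Å (bond order 0.46). There the two breaking bonds have come 55% of their way on the mean; in its class, 276 steps computed alike, the median is 55% and eight of ten lie between 53% and 57%: this step lies inside that span. Up to a reaction energy of +7.3 kcal/mol, their median, these steps make up the less uphill half, with saddle points at a median of 54%; the other half at 56%: in this class the bonds have come less far at the saddle points of the less uphill steps; this step is of the less uphill half. The 167 classes computed alike, cut in three by their median reaction energies: in the most downhill third (-107.9 kcal/mol to -35.0 kcal/mol) the classes' saddle points lie at a median of 26%, in the middle third at 39%, in the third at the uphill end (-7.8 kcal/mol to +38.4 kcal/mol) at 51%; this step's class, at +7.3 kcal/mol, is of the last third; for related steps textbooks know this direction, the more downhill the earlier the saddle point, as the Hammond postulate. On a next step of this step's class allow for 2 points to either side of the class's median: eight of ten or more of its steps lie within that; less far the less uphill that next step is.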